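`CO[c:8]1o[cH:5][cH:4][cH:7]1.Fc1cc(F)cc([CH:2]=[O:6])c1`

Notes to self on this series. One position varies: the group on C8, tried as methoxy, ethyl, chloro, methylthio and bromo. The partner stays the same in all five, the aldehyde `O=Cc1cc(F)cc(F)c1`. The methoxy member as drawn: `CO[c:8]1o[cH:5][cH:4][cH:7]1.Fc1cc(F)cc([CH:2]=[O:6])c1>>CO[C@@:8]12O[C@@H:5]([CH:4]=[CH:7]1)[O:6][C@H:2]2c1cc(F)cc(F)c1`. The other four are the same drawing with another group on C8, for instance the bromo reactant `Br[c:8]1o[cH:5][cH:4][cH:7]1` or the methylthio reactant `CS[c:8]1o[cH:5][cH:4][cH:7]1`.

What all five share, read off the drawings. Two new bonds form: C8-C2 and C5-O6. C8 and C5 are the two ring carbons bonded to the ring oxygen, and the aldehyde adds across them, its carbon C2 going to C8 and its oxygen O6 going to C5. C2-O6 drops to a single bond. In the ring, C8-C7 and C4-C5 drop to single bonds, and C7-C4 rises to a double bond. C8, C7, C4, C5, O6 and C2 make up a ring of six atoms at the transition state.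

The varied group sits directly on a reacting atom, the carbon that takes the new bond to C2, and it stays there in the product. C8 ends up bonded to its group, the ring oxygen, C7 and C2. Sorting the groups by the atom bound to C8: oxygen in methoxy and sulfur in methylthio, each carrying a methyl group; carbon in ethyl; a lone halogen atom in chloro and bromo.

Open questions: how high is the barrier for each group, and what changes from member to member alongside it? The reaction energy, the charge on C8, the two distances at the saddle point?

The setting, unless another is named: electronic energy, ωB97M-V/def2-TZVP//B3LYP-D3(BJ)/def2-SVP, the gas phase, with a barrier measured from the separated molecules.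

Start with ethyl against methoxy: the barrier in electronic energy above the separated molecules at ωB97M-V/def2-TZVP//B3LYP-D3(BJ)/def2-SVP in the gas phase for the ethyl member, 21.8 kcal/mol, is lower than that for the methoxy member, 23.1 kcal/mol. Then the chloro and methylthio members: the barrier in electronic energy above the separated molecules at ωB97M-V/def2-TZVP//B3LYP-D3(BJ)/def2-SVP in the gas phase for the chloro member, 22.1 kcal/mol, and that for the methylthio member, 22.7 kcal/mol, are about the same. The bromo member comes in with a barrier of 22.0 kcal/mol in electronic energy above the separated molecules at ωB97M-V/def2-TZVP//B3LYP-D3(BJ)/def2-SVP in the gas phase for the bromo member. Across the five, the calculation finds a range of 1.3 kcal/mol between the lowest and the highest value of the barrier in electronic energy above the separated molecules at ωB97M-V/def2-TZVP//B3LYP-D3(BJ)/def2-SVP in the gas phase in the series.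

One quantity at a time. What does the reaction energy come to for each group? In rising order of the reaction energy in electronic energy between the separate, relaxed molecules of the two sides at ωB97M-V/def2-TZVP//B3LYP-D3(BJ)/def2-SVP in the gas phase: the methoxy member, -1.4 kcal/mol; the chloro member, 0.0 kcal/mol, and the bromo member, 0.1 kcal/mol, about the same; the ethyl member, 1.2 kcal/mol, and the methylthio member, 1.8 kcal/mol, about the same.

Now the carbon that carries the group. The bond orders are of Wiberg's kind, in the IAO basis and the charges are IAO charges, at B3LYP-D3(BJ)/def2-SVP. What charge does C8 have at the saddle point in each member? In rising order of the charge on C8 at the transition state: the methylthio member, 0.04 e; the bromo member, 0.08 e; the chloro member, 0.14 e; the ethyl member, 0.18 e; the methoxy member, 0.35 e.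

Last, the two new bonds. How far apart are their atoms at the saddle point? The optimised structures have 1.95 Å for C8-C2 and 1.92 Å for C5-O6 at the transition state of the methoxy member, and 1.92 Å for C8-C2 and 1.92 Å for C5-O6 at the transition state of the ethyl member. The remaining three have 1.93 Å for C8-C2 and 1.92 Å for C5-O6 at the transition state of the chloro member, 1.96 Å for C8-C2 and 1.88 Å for C5-O6 at the transition state of the methylthio member and 1.94 Å for C8-C2 and 1.91 Å for C5-O6 at the transition state of the bromo member. The transition state is central in all five members.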